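`C1CC1[N+:2](=[CH2:4])[O-:7].N#CC[N:1]=[CH2:6]`

A cyclopropyl group sits on N2 of the nitrone `C1CC1[N+:2](=[CH2:4])[O-:7]`, and a cyanomethyl group sits on N1 of the imine `N#CC[N:1]=[CH2:6]`; the product as drawn is `N#CC[N:1]1[O:7][N:2](C2CC2)[CH2:4][CH2:6]1`. The step drawn here, read from left to right, is a 1,3-dipolar cycloaddition of a nitrone to an imine. This way round is one of two ways in which these two partners could add; calculation alone does not settle which way such partners take in an experiment. The nitrone carries a formal positive charge on N2 and a formal negative charge on O7, and N2 is double-bonded to C4, a methylene end with two hydrogens. In the imine, N1 is double-bonded to C6, the second methylene end, and the cyano group stands one carbon away from N1. Two bonds form. The new bond C4-C6 links the two methylene ends, and the new bond O7-N1 links the nitrone oxygen to the imine nitrogen. C4-N2 drops to a single bond, and C6-N1 drops to a single bond. The product has a five-membered ring with O7 between the two nitrogens, and it carries no formal charge. Barriers are heights above the separated molecules; every barrier here is an electronic energy at B3LYP-D3(BJ)/def2-SVP; the structures are the gas-phase ones throughout, and a solvent model is laid on them in single-point calculations. The path computed for this step runs through the endo saddle point. This step's barrier stands at 16.0 kcal/mol in the gas phase and at 16.9 kcal/mol in a conductor-like polarizable continuum model of toluene: the change of medium shifts the barrier by +0.9 kcal/mol. In the class as counted, 63 steps, eight of ten shifts lie from +1.2 kcal/mol to +2.5 kcal/mol, around a median of +1.9 kcal/mol; this step, itself not counted, lies below that span; this step carries the note above, and most steps with such a note were left out of such counts. Where a further step of this class comes in, the class's rule gives that step's barrier in the conductor-like model of toluene as the one in the gas phase plus 1.9 kcal/mol, the margin being 0.7 kcal/mol, the farthest that the span runs from its median; the margin speaks of the shift alone and leaves open whether the continuum model is right. This step's barrier by the rule is 16.0 kcal/mol plus 1.9 kcal/mol, which is 17.9 kcal/mol; the barrier computed in the conductor-like model of toluene is 16.9 kcal/mol; the gap, 1.0 kcal/mol, lies outside the margin; with nothing added the gap would be 0.9 kcal/mol: on this step the rule does worse than leaving the barrier as it is.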